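A: One bond has to form and one has to break in `c1ccc(-c2c[cH:3][cH:4][cH:9][c:8]2[O:1][CH2:11][CH:5]=[CH2:6])nc1>>C1=C(c2ccccn2)[C:8](=[O:1])[C@H:9]([CH2:6][CH:5]=[CH2:11])[CH:4]=[CH:3]1`: C9-C6 forms and O1-C11 breaks.

B: Where do those atoms sit?

A: O1 links the ring carbon C8 to C11 of the allyl chain, and C6 is the terminal carbon of that chain. C9 is the ring carbon next to C8 that carries only hydrogen, and the pyridyl group stands on the other ring neighbour of C8.

B: And the bonds around them, as drawn in the product?

A: C8-O1 rises to a double bond, and so does C11-C5, while C5-C6 drops to a single bond. In the ring, C9-C8 and C9-C4 drop to single bonds and C4-C3 rises to a double bond. As drawn, from left to right, this step is a Claisen-type [3,3]-sigmatropic rearrangement of an allyl vinyl or allyl aryl ether, sulfide or amine.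

B: Where do the structures come from?

A: The saddle point and the minima on both sides were optimised at B3LYP-D3(BJ)/def2-SVP, and every other level is a single point on those structures. At the saddle point, O1, C8, C9, C6, C5 and C11 form a ring of six atoms, in a chair shape.

B: How high is the barrier, and what number does each other level give?

A: Begin with the level of the structures. Unless something else is named, an energy here is an electronic energy at B3LYP-D3(BJ)/def2-SVP in the gas phase and a barrier is counted from the reactant at its lowest located minimum. The calculation gives a barrier that comes to 31.1 kcal/mol above the reactant at its lowest located minimum, in electronic energy at B3LYP-D3(BJ)/def2-SVP in the gas phase. Beside it stands an 8.2 kcal/mol reaction energy between the reactant and the product, each at its lowest located minimum, in electronic energy at B3LYP-D3(BJ)/def2-SVP in the gas phase.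

B: Which level comes next?

A: Next comes a barrier that comes to 35.4 kcal/mol above the reactant at its lowest located minimum, in electronic energy at B3LYP/def2-SVP//B3LYP-D3(BJ)/def2-SVP in the gas phase. With it goes an 8.4 kcal/mol reaction energy between the reactant and the product, each at its lowest located minimum, in electronic energy at B3LYP/def2-SVP//B3LYP-D3(BJ)/def2-SVP in the gas phase. From B3LYP-D3(BJ)/def2-SVP to B3LYP/def2-SVP//B3LYP-D3(BJ)/def2-SVP the barrier, counted from the reactant at its lowest located minimum, rises by 4.3 kcal/mol; both barriers are in electronic energy in the gas phase.

B: And with the other basis set?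

A: There the step has a barrier that comes to 33.3 kcal/mol above the reactant at its lowest located minimum, in electronic energy at B3LYP/6-31G(d)//B3LYP-D3(BJ)/def2-SVP in the gas phase. Its partner is a 7.6 kcal/mol reaction energy between the reactant and the product, each at its lowest located minimum, in electronic energy at B3LYP/6-31G(d)//B3LYP-D3(BJ)/def2-SVP in the gas phase. From B3LYP-D3(BJ)/def2-SVP to B3LYP/6-31G(d)//B3LYP-D3(BJ)/def2-SVP the barrier, counted from the reactant at its lowest located minimum, rises by 2.2 kcal/mol; both barriers are in electronic energy in the gas phase.

B: What about another functional on the original basis set?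

A: This step then has a barrier that comes to 34.5 kcal/mol above the reactant at its lowest located minimum, in electronic energy at PBE0-D3(BJ)/def2-SVP//B3LYP-D3(BJ)/def2-SVP in the gas phase, and the product lies at a 7.7 kcal/mol reaction energy between the reactant and the product, each at its lowest located minimum, in electronic energy at PBE0-D3(BJ)/def2-SVP//B3LYP-D3(BJ)/def2-SVP in the gas phase. From B3LYP-D3(BJ)/def2-SVP to PBE0-D3(BJ)/def2-SVP//B3LYP-D3(BJ)/def2-SVP the barrier, counted from the reactant at its lowest located minimum, rises by 3.4 kcal/mol; both barriers are in electronic energy in the gas phase.

B: That leaves the final functional, with two basis sets.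

A: The computed values are a barrier that comes to 38.9 kcal/mol above the reactant at its lowest located minimum, in electronic energy at M06-2X/6-31G(d)//B3LYP-D3(BJ)/def2-SVP in the gas phase and, for the overall step, a 10.2 kcal/mol reaction energy between the reactant and the product, each at its lowest located minimum, in electronic energy at M06-2X/6-31G(d)//B3LYP-D3(BJ)/def2-SVP in the gas phase. From B3LYP-D3(BJ)/def2-SVP to M06-2X/6-31G(d)//B3LYP-D3(BJ)/def2-SVP the barrier, counted from the reactant at its lowest located minimum, rises by 7.8 kcal/mol; both barriers are in electronic energy in the gas phase.

B: And the second basis set?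

A: That calculation yields a barrier that comes to 39.5 kcal/mol above the reactant at its lowest located minimum, in electronic energy at M06-2X/def2-TZVP//B3LYP-D3(BJ)/def2-SVP in the gas phase. Alongside it comes an 11.2 kcal/mol reaction energy between the reactant and the product, each at its lowest located minimum, in electronic energy at M06-2X/def2-TZVP//B3LYP-D3(BJ)/def2-SVP in the gas phase. From B3LYP-D3(BJ)/def2-SVP to M06-2X/def2-TZVP//B3LYP-D3(BJ)/def2-SVP the barrier, counted from the reactant at its lowest located minimum, rises by 8.4 kcal/mol; both barriers are in electronic energy in the gas phase.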